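`C[C:2]1=[CH:8][CH2:5][S:9](=O)(=O)[CH2:3][CH:4]=[C:10]1C(F)(F)F`

Notes to self on this one. S9 carries two oxygens and stands between two methylene carbons, C3 and C5. C3 is bonded to C4 and C5 to C8, and C4 and C8 each carry one hydrogen. C10 bears a trifluoromethyl group and C2 a methyl group; these two carbons are bonded to each other, C10 also to C4 and C2 also to C8. The reaction as drawn: `C[C:2]1=[CH:8][CH2:5][S:9](=O)(=O)[CH2:3][CH:4]=[C:10]1C(F)(F)F>>C/[C:2]([CH:8]=[CH2:5])=[C:10](\C(F)(F)F)[CH:4]=[CH2:3].O=[S:9]=O`.

The step drawn here, read from left to right, is a cheletropic loss of sulfur dioxide from a 2,7-dihydrothiepine 1,1-dioxide to a hexa-1,3,5-triene whose middle double bond is cis along the chain. In the triene that forms, the chain runs cis through the middle double bond, so the two other groups on that bond, one of them a methyl group, stand cis to each other; whether the bond is labelled E or Z depends only on the priority ranks of its groups.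

The reactant `C[C:2]1=[CH:8][CH2:5][S:9](=O)(=O)[CH2:3][CH:4]=[C:10]1C(F)(F)F` is a seven-membered ring with two carbon-carbon double bonds in it. On the other side stand two molecules: the open-chain triene `[CH2:5]=[CH:8]/[C:2](C)=[C:10](\[CH:4]=[CH2:3])C(F)(F)F` and sulfur dioxide `O=[S:9]=O`, which holds S9 and its two oxygens. No two atoms that are apart in the reactant become bonded. C5-S9 breaks, and C3-S9 breaks. C5-C8 rises to a double bond, and so does C3-C4. C2-C10 rises to a double bond as well. C8-C2 drops to a single bond, and C10-C4 drops to a single bond. C3 and C5 are now the two methylene ends of the chain.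

The energies are electronic, in the gas phase; each reaction energy is taken between the separate, relaxed molecules of the two sides; the geometries come from B3LYP-D3(BJ)/def2-SVP and stay the same at both levels. At B3LYP/def2-SVP this step's reaction energy is 10.7 kcal/mol; at B3LYP-D3(BJ)/def2-SVP it is 19.4 kcal/mol; the shift is +8.7 kcal/mol. In this class, with 137 steps counted, the same change of level shifts the reaction energy by +8.9 kcal/mol in the median, by +8.4 kcal/mol to +9.9 kcal/mol in eight of ten; this step is among those counted and lies inside that span. For a further step of this class, add 8.9 kcal/mol to the value at B3LYP/def2-SVP, and the result estimates that step's reaction energy at B3LYP-D3(BJ)/def2-SVP; 1.0 kcal/mol is the margin, that span's farthest reach from its median; the margin is on the shift between the two levels alone, not on how accurate either level is. Worked on this step, 10.7 kcal/mol plus 8.9 kcal/mol makes 19.6 kcal/mol; the value computed at B3LYP-D3(BJ)/def2-SVP is 19.4 kcal/mol; the difference, 0.2 kcal/mol, is inside the margin. B3LYP-D3(BJ)/def2-SVP puts this step's reaction energy too low: on the same geometries ωB97M-V/def2-TZVP gives +27.3 kcal/mol.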